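What could the forecaster see, and what was hidden from it? It saw the reactant `C=[CH:9][C@@H:4](C)[C:8](=[O:2])[NH:7]C` and the two products `C[CH:4]=[C:8]=[O:2]` and `C=[CH:9][NH:7]C`, the list of bonds that change, and the method to be used. It saw no energy, no length and no bond order from the calculation.

Which bonds change between the drawn structures? N7-C9 forms. C4-C9 breaks, and N7-C8 breaks as well. The drawn single bond C4-C8 rises to a double bond in the ketene product. The four atoms N7, C8, C4 and C9 make up a ring of four at the transition state. One molecule stands on the reactant side and two on the product side.

How high did the forecaster think the barrier would be? The forecaster reasoned that a ring of four reacting atoms could not give good orbital overlap to all the bonding changes at once. It reasoned that the amide nitrogen would be a poor leaving group from the carbonyl carbon, since its lone pair was thought to be shared with the carbonyl group. The barrier was therefore expected to be very high.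

Where did the forecaster place the transition state? The forecaster judged that trading an amide and an alkene for a ketene and an enamine should cost much energy. From this it inferred that the transition state would look like the products.

What did that mean for the two breaking bonds? The forecaster expected C4-C9 to be considerably stretched. The forecaster thought that N7-C8 would keep some amide character and would be stretched to a smaller extent.

What does the saddle point look like in the calculation? The calculation gives lengths of 1.65 Å for N7-C9 and 1.90 Å for C4-C9 and 1.56 Å for N7-C8 at the transition state.

How are bond order and charge defined for what comes next? Throughout, by bond order is meant the Wiberg bond order in the IAO basis, by charge the IAO charge, at B3LYP-D3(BJ)/def2-SVP on the data set's geometries.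

How strong are the three bonds of the ring at the saddle point? The calculation gives an N7-C9 bond order of 0.71 at the transition state, beside a C4-C9 bond order of 0.55 and an N7-C8 bond order of 0.78. The bond that becomes the carbon-carbon double bond of the ketene shows a C4-C8 bond order of 1.16, and the carbonyl group shows a C8-O2 bond order of 1.81.

How far has each bond come? In shares of the whole change, N7-C9 has made 60% of its change in bond order, and C4-C9 has made 46% of its change in bond order. For the amide bond, N7-C8 has made 36% of its change in bond order. On the two bonds to nitrogen: N7-C9 is further along than N7-C8 at the transition state. Over all three, the three forming and breaking bonds have made 47% of their change in bond order on average at the transition state.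

Where does the charge sit in the ring? The calculation gives a charge of 0.41 e on C8 and a charge of -0.24 e on C4. It also gives a charge of -0.19 e on N7 and a charge of 0.00 e on C9.

Under which convention do the energies stand? For the energies, what follows is electronic energy at B3LYP-D3/TZVP in the gas phase wherever nothing else is named, with each barrier counted from the reactant as the data set optimised it on its own. The energies are the RGD1 data set's own, at B3LYP-D3/TZVP; the set assigned the saddle point to this reaction with a trained classifier and reports no path followed from it at a DFT level; bond orders and charges are ours, at B3LYP-D3(BJ)/def2-SVP on the data set's geometries.

How high is the saddle point? The calculation gives a barrier of 88.3 kcal/mol in electronic energy at B3LYP-D3/TZVP in the gas phase (above the reactant as the data set optimised it on its own).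

What does the step cost overall? The calculation gives a reaction energy of 39.4 kcal/mol in electronic energy at B3LYP-D3/TZVP in the gas phase (between the molecules of the two sides, each as the data set optimised it on its own).

And the way back? For the reverse reaction the calculation gives a 48.9 kcal/mol reverse barrier in electronic energy at B3LYP-D3/TZVP in the gas phase (above the separate products, each as the data set optimised it on its own).

What became of the guess on the barrier? On the height: the blind forecast of 68.0 kcal/mol for the barrier in electronic energy at B3LYP-D3/TZVP in the gas phase (above the reactant as the data set optimised it on its own) came out 20.3 kcal/mol too low.

What became of the guess on the look of the saddle point? On its position: the blind forecast that the transition state would be late does not hold: the saddle point is central.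

What became of the two lengths? On the carbon-carbon bond: the blind forecast of 2.15 Å for C4-C9 at the transition state came out 0.25 Å too long. On the amide bond: the forecast of 1.85 Å for N7-C8 came out 0.29 Å too long.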